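`Clc1ccc(-c2ccc[n:9]c2)cc1.C[C:3](=[O:8])[O:6][OH:5]`

Which bonds have to be made and broken among N9, O5, H5, O8 and O6? You read that off the drawing: `Clc1ccc(-c2ccc[n:9]c2)cc1.C[C:3](=[O:8])[O:6][OH:5]>>Clc1ccc(-c2ccc[n+:9]([O-:5])c2)cc1.C[C:3]([OH:8])=[O:6]`. As drawn, from left to right, this step is an oxidation of a pyridine at nitrogen to its N-oxide by a peracid.

Start on the left side, where you have two molecules. One is a six-membered pyridine ring with N9 as its ring nitrogen, and a para-chlorophenyl ring is bonded to the ring carbon one atom removed from N9. The other is peracetic acid, a chain that runs from a methyl carbon through C3, which carries O8 as a double-bonded oxygen, on to O6, O5 and H5. What do you find on the right? Again two molecules: the oxidised pyridine, with O5 now bonded to N9, and acetic acid, built from the methyl group, C3, O6, O8 and H5.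

Which bonds are new? N9-O5 forms, and H5-O8 forms. Which are gone? O5-H5 breaks, and O5-O6 breaks, which leaves O5 with N9 as its single partner. And what becomes of C3? C3-O8 drops to a single bond, and O6-C3 rises to a double bond. Where do you see formal charges? Both molecules on the left are drawn neutral, and acetic acid is too, while the oxidised pyridine has a formal plus charge on N9 and a formal minus charge on O5.

Geometries, harmonic frequencies and energies are all computed at B3LYP-D3(BJ)/def2-SVP in the gas phase; both reaction energies are differences between the separate, relaxed molecules of the two sides, product side less reactant side; throughout this class two molecules become two others. This step's reaction energy is -25.6 kcal/mol in electronic energy and -25.0 kcal/mol with zero-point energy: a correction of +0.6 kcal/mol. Zero-point energy is what vibrations hold even at absolute zero: the correction is the product side's zero-point energy less the reactant side's. Over all 2,071 computed steps in which two molecules become two others, whatever their class, none larger than 23 non-hydrogen atoms, the median of the corrections is +1.2 kcal/mol and four in five fall between -0.2 kcal/mol and +1.8 kcal/mol; without a class to go by, the estimate is the electronic reaction energy plus 1.2 kcal/mol, give or take 1.4 kcal/mol. A step run backwards has the opposite correction, though, so that estimate holds only for steps like those counted. Set apart as this class, 58 counted steps show a median correction of +0.6 kcal/mol, with +0.5 kcal/mol to +0.7 kcal/mol for four in five; this step lies inside that range. On a further step of the class the estimate of the reaction energy with zero-point energy is its electronic reaction energy plus 0.6 kcal/mol, give or take 0.1 kcal/mol, that range's farthest reach from its median; the two margins come from how far the corrections scatter; the error of the level itself is in neither. For this step the coarser estimate is -24.4 kcal/mol, the computed value -25.0 kcal/mol: 0.6 kcal/mol away, inside the coarser rule's margin of 1.4 kcal/mol. The class's rule on this step: -25.6 kcal/mol plus 0.6 kcal/mol gives -25.0 kcal/mol, which is the computed value to the tenth; of the two the class's rule lands nearer.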